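On seeing the two structures, the forecaster reasoned that the methoxy group would polarise the double bond strongly. The step as drawn is `CO[CH:5]=[CH2:6].O=[N+]([O-])c1ccc([C:10](=[O:9])[O:2][OH:8])cc1>>CO[C@H:5]1[CH2:6][O:8]1.O=[N+]([O-])c1ccc([C:10]([OH:9])=[O:2])cc1`. As drawn, from left to right, this step is an epoxidation of an alkene by a peracid (the Prilezhaev reaction). Partner A is `[CH2:6]=[CH:5]OC`, which bears C5 and C6, and partner B is `[O:9]=[C:10]([O:2][OH:8])c1ccc([N+](=O)[O-])cc1`, which bears O2, H8, O8, O9 and C10.

Reading the drawing, O8 is the outer oxygen of the peroxy group, C5 carries the methoxy group and C6 is the methylene end. C6-O8 and C5-O8 form, and O8 ends up in a ring with C5 and C6. On the other side O8-O2 breaks and O8-H8 breaks, while H8-O9 forms, which leaves the carboxylic acid `[O:2]=[C:10]([OH:9])c1ccc([N+](=O)[O-])cc1` beside the ring product `CO[C@H]1CO1`. C10 stays in the acid group throughout, bonded to both O2 and O9.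

The forecaster reasoned that C6 would be the nucleophilic end of the double bond. It reasoned that C5 would be the carbon able to bear positive charge with help from its oxygen. The forecaster expected O8 to approach C6 closely, while C5-O8 would stay long. The forecaster argued that the nitro group on partner B would weaken the peroxide bond and make O8 more electrophilic. The forecaster concluded that this pairing of partners would keep the barrier low. The forecaster expected an early transition state because the step should be strongly exothermic and the double bond electron-rich. At that point H8 should still be bonded to O8, with only a weak contact to O9.

Now for the calculation. The setting, unless another is named: electronic energy, ωB97M-V/def2-TZVP//B3LYP-D3(BJ)/def2-SVP, the gas phase, with a barrier measured from the complex of the two partners. Over the whole step the calculation has a -53.0 kcal/mol reaction energy in electronic energy between the minima at the two ends of the path at ωB97M-V/def2-TZVP//B3LYP-D3(BJ)/def2-SVP in the gas phase. How much does it cost to bring these two molecules to the top of the climb? The 1.7 kcal/mol of electronic energy to distort partner A, the 23.2 kcal/mol of electronic energy to distort partner B and the electronic interaction energy of -18.1 kcal/mol between them add up to the barrier of 6.8 kcal/mol in electronic energy above the separated molecules at B3LYP-D3(BJ)/def2-SVP in the gas phase. Nearly all of that bill goes to one molecule, and the next line names it. The electronic distortion energy of partner B at B3LYP-D3(BJ)/def2-SVP in the gas phase, 23.2 kcal/mol, is larger than that of partner A, 1.7 kcal/mol. The figure to weigh is a barrier of 23.2 kcal/mol in electronic energy above the complex of the two partners at ωB97M-V/def2-TZVP//B3LYP-D3(BJ)/def2-SVP in the gas phase. The blind forecast of 14.0 kcal/mol for the barrier in electronic energy above the complex of the two partners at ωB97M-V/def2-TZVP//B3LYP-D3(BJ)/def2-SVP in the gas phase was 9.2 kcal/mol too low.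

How far has each bond come at the top? By bond order is meant the Wiberg bond order in the IAO basis, by charge the IAO charge, at B3LYP-D3(BJ)/def2-SVP. On the carbon side, C6-O8 stands at 34% of its change in bond order at the transition state and C5-O8 stands at 14% of its change in bond order. For the peroxide link, O8-O2 stands at 43% of its change in bond order. For the proton, O8-H8 stands at 3% of its change in bond order and H8-O9 stands at 10% of its change in bond order. The several forming and breaking bonds have made 21% of their change in bond order on average. The blind forecast that the transition state would be early holds: this is an early transition state.

In what order do the changes come? The path runs in two stages through a single transition state, with no minimum between them. Among the two new carbon-oxygen bonds, along the path C5-O8 lags behind C6-O8. Along the path O8-H8 lags behind O8-O2. For the proton's two bonds, along the path H8-O9 and O8-H8 change together.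

What happens inside the acid group meanwhile? The calculation shows an O2-C10 bond order of 1.30 at the transition state and a C10-O9 bond order of 1.57. How much electron density crosses from one molecule to the other? Here partner A has given up 0.34 e of charge at the transition state and partner B has taken up 0.34 e of charge at the transition state. On the receiving side the atom to watch is O2, with -0.15 e on O2 at the reactant end of the path and -0.32 e on O2 at the transition state.

That leaves the distances, the ones a chemist would sketch onto the drawing. The optimised structure has C6-O8 at 2.07 Å and C5-O8 at 2.39 Å. The forecast of 2.35 Å for C5-O8 was 0.04 Å too short, which counts as a hit. The peroxide link goes from O8-O2 at 1.42 Å at the reactant end of the path to O8-O2 at 1.79 Å at the transition state. For the proton, the same structure has O8-H8 at 0.99 Å and H8-O9 at 1.70 Å. The forecast of 1.60 Å for H8-O9 was 0.10 Å too short, which counts as a hit.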